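`Clc1cncc(C[C:7](c2cccs2)=[O:8])c1.[FeH2:3]<-1<-2(<-[NH:5](CC[P:9]2(C)C)CC[P:1]1(C)C)<-[C-]#[O+]`

A student asks: how tall is the barrier when H3a leaves iron for the ketone? Begin with the drawing: `Clc1cncc(C[C:7](c2cccs2)=[O:8])c1.[FeH2:3]<-1<-2(<-[NH:5](CC[P:9]2(C)C)CC[P:1]1(C)C)<-[C-]#[O+]>>[FeH+:3]<-1<-2(<-[C-]#[O+])<-[P:1](CC[NH:5]2CC[P:9]1(C)C)(C)C.Clc1cncc(C[C@@H:7](c2cccs2)[O-:8])c1`. Walk it from the chlorine on the pyridine ring, through the methylene group, to C7, the carbonyl carbon, which holds O8 and a thiophene ring. That ketone is the partner of the iron complex. At the start the two drawn molecules lie together as a single complex. Inside the complex, N5 carries H5, carbon chains join N5 to P1 and P9, and Fe3 carries the hydrides H3a and H3b. The ligands on Fe3 at the start include carbon monoxide and an amine pincer with two dimethylphosphino arms. In the drawing of the end, Fe3 carries a positive charge and O8 a negative one. As drawn, C7-H3a forms while Fe3-H3a breaks. What happens here is the shift of a hydride from a pincer complex of iron to a carbonyl group, as far as the ion pair. All three points were computed with paired spins, as a singlet. Behind energies and coordinates stands the neural network potential OrbMol v2. Bond lengths at the start and the end are left out, as too few were checked.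

The forecaster was given the structures, the type of step, the method and a remark on the start, but no number. The forecaster saw an electron-rich, low-spin iron centre with strongly donating phosphino arms, and judged that H3b, lying opposite H3a, loosened the iron's hold on H3a and made it very hydridic. It judged that carbon monoxide withdrew only part of that density, which pointed to an easy transfer. The forecaster also expected H5 to stay in place on N5 and to hydrogen-bond to O8 as charge built there, lowering the saddle point and holding the ion pair together. The ketone seemed fairly electrophilic, with the thienyl and the electron-poor chloropyridylmethyl groups sharing negative charge, although the thienyl ring donated a little. Against this, it reasoned that the gas phase offered no stabilisation of separated charge, and that the product held a cationic iron with an open site, its alkoxide kept in place mainly by the hydrogen bond and electrostatic attraction. The forecaster therefore judged the step moderately uphill, with the ions in close contact and the barrier small. It also reasoned that an endothermic step suggested a fairly advanced saddle point, though the small barrier limited how far it could go.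

Now take the calculation, starting with the atoms around H3a. C7-H3a reads 1.65 Å in the transition structure. The guess of 1.62 Å for C7-H3a at the saddle lay 0.03 Å too short. At the saddle point Fe3-H3a comes to 1.65 Å. The guess for Fe3-H3a in the transition state, 1.66 Å, was 0.01 Å too long. Next come the atoms around the ketone oxygen and the amine. O8···H5 is 1.78 Å at the transition state. O8-C7 is 1.25 Å in the transition state, and at the transition state N5-H5 is 1.03 Å. The remaining atoms on the iron follow. Fe3-N5 reads 2.07 Å at the saddle point, and Fe3-H3b reads 1.54 Å at the saddle. At the saddle point Fe3-P1 is 2.18 Å, and Fe3-P9 is 2.19 Å at the saddle point. H5 stays on N5, and at the end it holds O8 in an ion pair, and its own move was not followed. At the end H3a still bridges to Fe3, though no bond is drawn.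

The energies answer the student. OrbMol v2 was fitted to ωB97M-V/def2-TZVPD, and a small network taught at that level on like steps corrected its electronic energies. Electronic energies include no zero-point energy, while a hydrogen moves in this step. Values are gas-phase electronic energy, counted from the starting form. The step crosses a barrier of 5.3 kcal/mol. The barrier counts from a single arrangement and conformer of the partners, and a lower one may exist. On the barrier the forecaster named 11.0 kcal/mol, which is 5.7 kcal/mol too high. The step ends 1.2 kcal/mol below its start, and it carries an activation barrier of 6.5 kcal/mol for the way back. For end minus start the guess stood at 6.0 kcal/mol, 7.2 kcal/mol too high.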